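Given `[H]/N=[CH:1]\[N:6](N)[C:3](=C)[NH:7]C>>[H]/N=[CH:1]\[NH:7]C.C=[C:3]=[N:6]N`, which of N7-C1, N6-C1, N7-C3 and N6-C3 have to be made or broken, and what barrier does the step have?

In this step a carbon-nitrogen bond forms, two carbon-nitrogen bonds break and a carbon-nitrogen single bond becomes a double bond; the steps of its class, steps that start from one molecule, taken from a public data set and computed anew, all share this pattern of bonds between the same elements. Membership goes by the changing bonds and by which of them share an atom, not by what else the molecule bears; the largest member has 10 non-hydrogen atoms.

N7-C1 is the bond to be made; N6-C1 and N7-C3 are the two to be broken, and N6-C3 rises to a double bond. The reactant `[H]/N=[CH:1]\[N:6](N)[C:3](=C)[NH:7]C` is one open-chain molecule. N6 bears three groups: an amino group, C1 and C3. C1 carries one hydrogen and a double bond to an imine nitrogen, which has a hydrogen of its own. C3 carries a methylene end through a double bond and is also bonded to N7. N7 bears one hydrogen and a methyl group, and in the reactant it has no bond to C1. At the saddle point the reacting atoms C1, N6, C3 and N7 form a ring of four atoms. The step gives two molecules. In `[H]/N=[CH:1]\[NH:7]C` the new N7-C1 bond joins N7 to the imine carbon. In `C=[C:3]=[N:6]N` C3 bears double bonds to N6 and to the methylene carbon, and N6 keeps the amino group as its one other substituent.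

The geometries come from B3LYP-D3(BJ)/def2-SVP; the barriers, electronic energies in the gas phase, count from the minimum at the reactant end of the path. -0.7 kcal/mol: by so much this step's barrier moves from M06-2X/def2-TZVP, 68.1 kcal/mol, to ωB97M-V/def2-TZVP, 67.4 kcal/mol. Its class, 162 steps computed alike, has a median of -1.2 kcal/mol for that change, with eight of ten from -1.9 kcal/mol to -0.5 kcal/mol: this step lies inside that span. A next step of this class computed alike: its barrier at M06-2X/def2-TZVP plus the class's median, give or take 0.7 kcal/mol, is what to expect at ωB97M-V/def2-TZVP: it held in eight of ten or more of these steps. This step itself: 68.1 kcal/mol at M06-2X/def2-TZVP against 67.4 kcal/mol at ωB97M-V/def2-TZVP, 0.7 kcal/mol apart; with the median added 66.9 kcal/mol, 0.5 kcal/mol apart: within the allowance. The 162 steps counted include this step.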